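Question: in the step `CCC[C@H:4]([C:7](C)=[O:3])[SiH:9](C)C>>CCC/[CH:4]=[C:7](/C)[O:3][SiH:9](C)C`, which bonds change, between which atoms, and where does this step stand in its class?

Answer: in the reactant, C4 carries a propyl chain, one hydrogen, Si9 and the carbonyl carbon C7. C7 bears a methyl group and is double-bonded to O3, and Si9 bears one hydrogen and two methyl groups. The step drawn here, read from left to right, is a 1,3-shift of a silyl group from carbon to oxygen.

The reactant is a ketone with a dimethylsilyl group on the carbon next to its carbonyl group, and C4 is a stereocentre as drawn. The product is a silyl enol ether and has no carbonyl group. On the product side Si9-O3 is a new bond, and Si9-C4 is lost. C4-C7 rises to a double bond, and C7-O3 drops to a single bond. O3 joins C7 to Si9 in the product. The stereocentre at C4 is gone: C4 is a doubly bonded carbon with three neighbours.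

All energies are electronic energies in the gas phase; one set of geometries, optimised at B3LYP-D3(BJ)/def2-SVP, serves both levels; each reaction energy is taken between the reactant and the product, each at its lowest located minimum. From M06-2X/def2-TZVP to ωB97M-V/def2-TZVP this step's reaction energy goes from -13.1 kcal/mol to -10.2 kcal/mol; the shift is +2.9 kcal/mol. In this class, with 203 steps counted, shifts run from +2.5 kcal/mol to +3.4 kcal/mol in eight cases of ten, with a median of +2.9 kcal/mol; among those counted, this step lies inside that span. On a further step of the class, add 2.9 kcal/mol to its reaction energy at M06-2X/def2-TZVP to estimate the one at ωB97M-V/def2-TZVP, give or take 0.5 kcal/mol, as far as that span reaches from the median; that margin is on the change of level alone. Worked on this step, -13.1 kcal/mol plus 2.9 kcal/mol makes -10.2 kcal/mol: the value at ωB97M-V/def2-TZVP, to the tenth.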